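Take a look at the step on the board: `N#Cc1cccc(/[C:9]([CH3:5])=[CH:1]/[CH:4]=[O:2])c1>>N#Cc1cccc([C:9](=[CH2:5])/[CH:1]=[CH:4]\[OH:2])c1`. What sits on the reacting atoms? C5 is a methyl carbon that carries H5, and it is attached to C9. C9 also bears a benzene ring with a cyano group, and a double bond joins C9 to C1. C1 is bonded to C4, the carbonyl carbon, and C4 carries O2.

As drawn, from left to right, this step is a [1,5] sigmatropic shift of hydrogen from a methyl group, cis to the carbonyl group, to the oxygen of an enone or enal, giving a dienol.

What must change? H5-O2 forms and H5-C5 breaks. C5-C9 rises to a double bond, and so does C1-C4. C9-C1 drops to a single bond, and so does C4-O2.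

How high should the climb be? The forecaster reasoned that a strong carbon-hydrogen bond had to break, mistaking the allylic H5-C5 bond for an unactivated one. It reasoned that the aryl group and its cyano group would only shave a little off. The forecaster expected the count from the most stable reactant conformer to include the cost of twisting the carbonyl end into place. And where should the step end? The forecaster argued that an enol should lie above its carbonyl tautomer. It thought that the product would lose the strong carbonyl bond. The forecaster concluded that the step would be uphill.

Now to the energies. Here the level is ωB97M-V/def2-TZVP//B3LYP-D3(BJ)/def2-SVP in the gas phase, energies are told in electronic energy and a barrier is measured from the reactant at its lowest located minimum, save where something else is named.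

How high is the saddle point? The calculation arrives at a 28.1 kcal/mol barrier above the reactant at its lowest located minimum, in electronic energy at ωB97M-V/def2-TZVP//B3LYP-D3(BJ)/def2-SVP in the gas phase. The blind forecast of 33.0 kcal/mol for the barrier in electronic energy above the reactant at its lowest located minimum at ωB97M-V/def2-TZVP//B3LYP-D3(BJ)/def2-SVP in the gas phase lies 4.9 kcal/mol over the calculated value.

Is there a second place to start the count? The path has its own end point, and there you find a 28.1 kcal/mol barrier above the minimum at the reactant end of the path, in electronic energy at ωB97M-V/def2-TZVP//B3LYP-D3(BJ)/def2-SVP in the gas phase.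

What do other levels say on the same geometries? The barrier in electronic energy above the reactant at its lowest located minimum in the gas phase, always with the saddle point and the minima on both sides as optimised at B3LYP-D3(BJ)/def2-SVP, comes to 26.1 kcal/mol at B3LYP-D3(BJ)/def2-SVP, 26.8 kcal/mol at B3LYP-D3(BJ)/def2-TZVP, 24.5 kcal/mol at PBE0-D3(BJ)/def2-TZVP, 27.9 kcal/mol at ωB97X-D/def2-SVP and 28.1 kcal/mol at ωB97M-V/def2-TZVP. Start with the basis set: with B3LYP-D3(BJ)/def2-SVP as the reference, B3LYP-D3(BJ)/def2-TZVP//B3LYP-D3(BJ)/def2-SVP moves the barrier, counted from the reactant at its lowest located minimum, by no more than 0.7 kcal/mol, in electronic energy in the gas phase: the two values count as about the same. Next, a change of functional: with B3LYP-D3(BJ)/def2-SVP as the reference, PBE0-D3(BJ)/def2-TZVP//B3LYP-D3(BJ)/def2-SVP gives a barrier, counted from the reactant at its lowest located minimum, that is 1.6 kcal/mol lower, in electronic energy in the gas phase. The third comparison runs the same way: with B3LYP-D3(BJ)/def2-SVP as the reference, ωB97X-D/def2-SVP//B3LYP-D3(BJ)/def2-SVP gives a barrier, counted from the reactant at its lowest located minimum, that is 1.8 kcal/mol higher, in electronic energy in the gas phase.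

What about a continuum around the molecule? Going from the gas phase to a conductor-like polarizable continuum model of acetonitrile at B3LYP-D3(BJ)/def2-SVP, in electronic energy, raises the barrier, counted from the reactant at its lowest located minimum, by 1.3 kcal/mol, and going from the gas phase to the SMD (solvation model based on density) continuum model of acetonitrile at B3LYP-D3(BJ)/def2-SVP, in electronic energy, raises the barrier, counted from the reactant at its lowest located minimum, by 1.2 kcal/mol. For the second solvent, going from the gas phase to a conductor-like polarizable continuum model of toluene at B3LYP-D3(BJ)/def2-SVP, in electronic energy, moves the barrier, counted from the reactant at its lowest located minimum, by 0.6 kcal/mol: the two values count as about the same, and going from the gas phase to the SMD (solvation model based on density) continuum model of toluene at B3LYP-D3(BJ)/def2-SVP, in electronic energy, moves the barrier, counted from the reactant at its lowest located minimum, by 0.6 kcal/mol: the two values count as about the same.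

Where does the step lead? The calculation reports a 7.6 kcal/mol reaction energy between the reactant and the product, each at its lowest located minimum, in electronic energy at ωB97M-V/def2-TZVP//B3LYP-D3(BJ)/def2-SVP in the gas phase. The path shows a 7.2 kcal/mol reaction energy between the minima at the two ends of the path, in electronic energy at ωB97M-V/def2-TZVP//B3LYP-D3(BJ)/def2-SVP in the gas phase. The geometry's own level shows a 9.4 kcal/mol reaction energy between the minima at the two ends of the path, in electronic energy at B3LYP-D3(BJ)/def2-SVP in the gas phase. The blind forecast of 9.0 kcal/mol for the reaction energy in electronic energy between the reactant and the product, each at its lowest located minimum at ωB97M-V/def2-TZVP//B3LYP-D3(BJ)/def2-SVP in the gas phase lies 1.4 kcal/mol over the calculated value and counts as a hit.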